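What happens to the atoms in this step, and how high is its barrier?

The groups at the reacting atoms can be read off the drawing: `C/[N:9]=[CH:3]/[CH:5]=[C:6](/C)[O:2][C:1](C)=O>>C[N:9](/[CH:3]=[CH:5]\[C:6](C)=[O:2])[C:1](C)=O`.

The step drawn here, read from left to right, is a 1,5-shift of an acyl group from oxygen to nitrogen.

In the reactant, N9 carries a methyl group and is doubly bonded to C3, which bears one hydrogen. C3 is singly bonded to C5, a carbon that also bears one hydrogen, and C5 is doubly bonded to C6. C6 holds a methyl group and O2. O2 is the ester oxygen of an acetyl group, whose carbonyl carbon is C1; C1 bears a methyl group and its own carbonyl oxygen. In the step, O2-C1 breaks and N9-C1 forms, and C1 passes from O2 to N9 with its methyl group and carbonyl oxygen. Along the chain, N9-C3 drops to a single bond, C3-C5 rises to a double bond, C5-C6 drops to a single bond, and C6-O2 rises to a double bond. In the product, N9 is an amide nitrogen bonded to C1, C3 and its methyl carbon, and C6 is a ketone carbon bearing O2 and a methyl group.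

Nothing was optimised in a solvent model: the gas-phase geometries are kept, and the energy in such a model is computed on them as they are; the level is B3LYP-D3(BJ)/def2-SVP throughout, and the kind of energy is electronic; barriers are heights above the reactant at its lowest located minimum.

This step's barrier is 8.2 kcal/mol in the gas phase and 6.5 kcal/mol in a conductor-like polarizable continuum model of acetonitrile; the shift with the change of medium is -1.7 kcal/mol.

Taking the 155 counted steps of the class together, the shift of the barrier has -1.8 kcal/mol as its median and -2.9 kcal/mol to -0.5 kcal/mol as the span of eight in ten; this step is one of the counted; it lies within that span.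

Turning to a further step of this class, its barrier in the gas phase less 1.8 kcal/mol stands for the one in the conductor-like model of acetonitrile, in most cases within 1.3 kcal/mol, the span's greatest distance from the median; the margin speaks of the shift alone and leaves open whether the continuum model is right; the margin of this class is larger than half of its median shift (1.3 kcal/mol against 1.8 kcal/mol): in eight of ten counted steps the barrier shifts the same way, by -2.9 kcal/mol at one end and -0.5 kcal/mol at the other.

Taking this step as the case, 8.2 kcal/mol less 1.8 kcal/mol is 6.4 kcal/mol; in the conductor-like model of acetonitrile the calculation finds 6.5 kcal/mol; the gap, 0.1 kcal/mol, lies inside the margin; the barrier in the gas phase, left as it is, lies 1.7 kcal/mol from the value computed in the conductor-like model of acetonitrile.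

How often such an estimate holds was counted on some computed cases of the class; for further cases it may hold less often.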